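Let us start with what stands on the board. The reactant is `CC(O)CC(N)C(N)=O`, and with its labels it reads `C[CH:4](O)CC(N)[C:6](N)=[O:5]`. C4 is a carbon that carries a methyl group, a hydroxyl group, the hydrogen H4 and a methylene group. That methylene leads to a carbon bearing an amino group, and this carbon is joined to C6. C6 is the carbon of a primary amide: it carries an amino group of its own and the doubly bonded oxygen O5. The product is `C[C:4]1(O)CC(N)[C:6]1(N)[OH:5]`, a ring of four carbons in which C4 keeps its methyl and hydroxyl groups and C6 now holds an amino group and a hydroxyl group.

Which bonds have to change to get there? C4-C6 forms, and that closes the carbon ring. O5-H4 forms, while C4-H4 breaks. The carbon-oxygen double bond of the amide, C6-O5, drops to a single bond. At the transition state the reacting atoms C4, H4, O5 and C6 make up a ring of four atoms. Nothing else is drawn that takes part.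

Before we look at any number, we recall what a forecaster said who saw only these structures. The forecaster reasoned that a hydrogen shift through so small a cycle, without any helper, would be very costly. It reasoned that the hydrogen would have to bridge two centres away from a linear arrangement, and that the bond to be broken would be a strong one. The forecaster thought that building the small ring and giving up the amide's own stabilisation would add to the cost. On timing, the forecaster expected the heavy atoms to move first, because the hydrogen could reach O5 only once the four atoms were close. So it expected the carbon-carbon bond to change ahead of the carbon-hydrogen bond. It expected a late transition state and a path that would run in two stages over a single saddle.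

Now we walk along the computed path, and two conventions come first. For the energies, barriers are counted from the minimum at the reactant end of the path; unless something else is named they are given in electronic energy, in the gas phase, at B3LYP-D3(BJ)/def2-SVP. For the bonds, by bond order is meant the Wiberg bond order in the IAO basis, by charge the IAO charge.

Where do the four atoms stand at the reactant end of the stretch? In the calculation, 2% into the stretch of the path in which the bonds change, the electronic energy at B3LYP-D3(BJ)/def2-SVP in the gas phase stands at 29.9 kcal/mol above the minimum at the reactant end of the path; C4-C6 is 2.58 Å long (bond order 0.00), O5-H4 is 1.62 Å long (0.08), C4-H4 is 1.22 Å long (0.81).

How high is the top? The saddle point brings a barrier of 80.6 kcal/mol in electronic energy above the minimum at the reactant end of the path at B3LYP-D3(BJ)/def2-SVP in the gas phase. A single-point energy on the same geometry gives a barrier of 82.5 kcal/mol in electronic energy above the minimum at the reactant end of the path at ωB97M-V/def2-TZVP//B3LYP-D3(BJ)/def2-SVP in the gas phase. On the height, the blind forecast of 78.0 kcal/mol for the barrier in electronic energy above the minimum at the reactant end of the path at B3LYP-D3(BJ)/def2-SVP in the gas phase came out 2.6 kcal/mol too low.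

Next we ask where on the path that top lies. The transition state comes at 20% of the stretch of the path in which the bonds change. As to its character, the blind forecast that the transition state would be late holds: judged by how far the bond changes have come, the transition state is late.

Then the sequence of the bond changes. For the two bonds to H4 the calculation finds that along the path C4-H4 and O5-H4 change together. The blind forecast that C4-C6 would change before C4-H4 along the path stays open: the calculation does not settle it. With regard to the number of stages, the forecast that the path would run in two stages does not hold: along the path the bonds change in one stage.

What remains is the product end, where we look at the distance between the two ring carbons and at the new hydroxyl group on C6. There, 99% into the stretch of the path in which the bonds change, the electronic energy at B3LYP-D3(BJ)/def2-SVP in the gas phase stands at 55.2 kcal/mol above the minimum at the reactant end of the path; C4-C6 is 1.83 Å long (bond order 0.77), O5-H4 is 0.96 Å long (0.86), C4-H4 is 2.45 Å long (0.00).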